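`F/[CH:6]=[CH:9]/[CH:5]=[CH2:2].Clc1ccccc1[CH:7]=[O:1]`

C6-C7 and C2-O1 are the two bonds you have to make in `F/[CH:6]=[CH:9]/[CH:5]=[CH2:2].Clc1ccccc1[CH:7]=[O:1]>>F[C@@H:6]1[CH:9]=[CH:5][CH2:2][O:1][C@@H:7]1c1ccccc1Cl`. Look at where they run: C6 of the diene bonds to the carbonyl carbon C7, and the carbonyl oxygen O1 bonds to the terminal diene carbon C2. What else changes in the drawing? C7-O1 drops to a single bond, C6-C9 and C5-C2 each drop to a single bond, and C9-C5 rises to a double bond. The ring that closes has six atoms: C6, C9, C5, C2, O1 and C7.

Now the one change. The diene `C=C/C=C/F` stays as it is, and the aldehyde varies: `[O:1]=[CH:7]c1ccccc1Cl` carries a 2-chlorophenyl group on C7, and `COC([CH:7]=[O:1])OC` carries a dimethoxymethyl group on that same atom. Notice where this puts the group: directly on C7, an atom that gains a bond, and one atom away from O1, which gains the other. What does the swap do to the barrier? And what do you find at each of the two new bonds?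

Start with the energy: here the level is ωB97M-V/def2-TZVP//B3LYP-D3(BJ)/def2-SVP in the gas phase, energies are told in electronic energy and a barrier is measured from the separated molecules, save where something else is named. In the calculation, from the 2-chlorophenyl member to the dimethoxymethyl member the barrier in electronic energy above the separated molecules at ωB97M-V/def2-TZVP//B3LYP-D3(BJ)/def2-SVP in the gas phase goes down by 2.2 kcal/mol, from 25.7 kcal/mol to 23.5 kcal/mol.

Now go to the transition states, and for these you need one convention: by bond order is meant the Wiberg bond order in the IAO basis, by charge the IAO charge, at B3LYP-D3(BJ)/def2-SVP. Which bond do you look at to begin with? Take C6-C7, made at the atom that carries the varied group, and beside it the charges on the reacting atoms: the two members are about the same in the share of its change in bond order that C6-C7 has made, the charge on C6, the charge on C2, the charge on C7 and the charge on O1, all at the transition state.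

Then turn to C2-O1, the bond that reaches O1. How far has it come? The share of its change in bond order that C2-O1 has made at the transition state of the 2-chlorophenyl member, 45%, is larger than that at the transition state of the dimethoxymethyl member, 35%. And how do the two new bonds stand against each other in the 2-chlorophenyl member? C2-O1 and C6-C7 are about equally far along at the transition state of the 2-chlorophenyl member. Where on the path do you find the saddle points? The transition state is central in both members. And where does each reaction end? The reaction energy in electronic energy between the separate, relaxed molecules of the two sides at ωB97M-V/def2-TZVP//B3LYP-D3(BJ)/def2-SVP in the gas phase for the 2-chlorophenyl member, -26.3 kcal/mol, is higher than that for the dimethoxymethyl member, -31.4 kcal/mol.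

Does the barrier go along with the share of its change that C2-O1 has made?

In this pair the lower barrier in electronic energy above the separated molecules at ωB97M-V/def2-TZVP//B3LYP-D3(BJ)/def2-SVP in the gas phase goes with the smaller share of its change in bond order that C2-O1 has made at the transition state.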